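Let us look at the groups on the reacting atoms in `C[C:3]1=[N+:9]([O-:4])CCC1.C[C:5](C)=[CH2:6]>>C[C@@:3]12CCC[N:9]1[O:4][CH2:6][C:5]2(C)C`. C3 carries a methyl group and shares a ring of five atoms with N9. N9 bears a formal positive charge, and O4, attached to N9, bears a formal negative one. On the other partner, C5 carries two methyl groups, while C6 is a bare methylene end. Two bonds must form, C3-C5 and O4-C6, closing a second ring through C3, C5, C6, O4 and N9. C3-N9 drops to a single bond, and C5-C6 drops to a single bond. In the product, C3 and C5 both carry no hydrogen, and they stand side by side.

The step drawn here, read from left to right, is a 1,3-dipolar cycloaddition of a nitrone to an alkene.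

The forecaster reasoned that two fully substituted carbons side by side would push the barrier up. It reasoned that an alkene with no activating group should keep the frontier orbital gap from being small. For the reaction energy, the forecaster reasoned that turning two pi bonds into two sigma bonds should release plenty of energy. It thought that the lost conjugation of the nitrone should pay back part of that gain; it also thought that the new fused ring and the neighbouring substituted carbons should cost something.

Now we want a number for the climb. To keep our accounts straight, energies are given in electronic energy at ωB97M-V/def2-TZVP//B3LYP-D3(BJ)/def2-SVP in the gas phase and a barrier is counted from the separated molecules, unless something else is named. The climb comes out as a 21.8 kcal/mol barrier in electronic energy above the separated molecules at ωB97M-V/def2-TZVP//B3LYP-D3(BJ)/def2-SVP in the gas phase. For that height, the blind forecast of 18.0 kcal/mol for the barrier in electronic energy above the separated molecules at ωB97M-V/def2-TZVP//B3LYP-D3(BJ)/def2-SVP in the gas phase came out 3.8 kcal/mol too low.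

Let us turn to the zero of the count. The two partners also form a complex, and that complex can serve as a starting point of its own. The same saddle point then carries a 26.4 kcal/mol barrier in electronic energy above the complex of the two partners at ωB97M-V/def2-TZVP//B3LYP-D3(BJ)/def2-SVP in the gas phase. As for the distance between the two zeros, counted from the complex of the two partners the barrier in electronic energy at B3LYP-D3(BJ)/def2-SVP in the gas phase is 6.4 kcal/mol higher than counted from the separated molecules. Keep basis-set superposition in mind: with a double-zeta basis, partners that sit close use each other's basis functions, so the complex and the saddle point both come out a few kcal/mol too low relative to the separated molecules.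

Next we keep the geometries as they are and change only the method. Side by side, the barrier in electronic energy above the separated molecules in the gas phase, always with the saddle point and the minima on both sides as optimised at B3LYP-D3(BJ)/def2-SVP, comes to 16.7 kcal/mol at B3LYP-D3(BJ)/def2-SVP, 22.6 kcal/mol at B3LYP-D3(BJ)/def2-TZVP, 16.1 kcal/mol at PBE0-D3(BJ)/def2-SVP, 23.9 kcal/mol at ωB97X-D/def2-TZVP and 21.8 kcal/mol at ωB97M-V/def2-TZVP. Taking the shifts one at a time, going from B3LYP-D3(BJ)/def2-SVP to B3LYP-D3(BJ)/def2-TZVP//B3LYP-D3(BJ)/def2-SVP, in electronic energy in the gas phase, raises the barrier, counted from the separated molecules, by 5.9 kcal/mol. Against that same reference, going from B3LYP-D3(BJ)/def2-SVP to ωB97X-D/def2-TZVP//B3LYP-D3(BJ)/def2-SVP, in electronic energy in the gas phase, raises the barrier, counted from the separated molecules, by 7.2 kcal/mol. In a third comparison, going from B3LYP-D3(BJ)/def2-SVP to PBE0-D3(BJ)/def2-SVP//B3LYP-D3(BJ)/def2-SVP, in electronic energy in the gas phase, moves the barrier, counted from the separated molecules, by 0.6 kcal/mol: the two values count as about the same.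

Last on our list comes the medium. The barrier, counted from the separated molecules, rises by 3.8 kcal/mol on the way from the gas phase into a conductor-like polarizable continuum model of acetonitrile, at B3LYP-D3(BJ)/def2-SVP, in electronic energy, and the barrier, counted from the separated molecules, rises by 3.7 kcal/mol on the way from the gas phase into the SMD (solvation model based on density) continuum model of acetonitrile, at B3LYP-D3(BJ)/def2-SVP, in electronic energy. With the other solvent, the barrier, counted from the separated molecules, rises by 2.0 kcal/mol on the way from the gas phase into a conductor-like polarizable continuum model of toluene, at B3LYP-D3(BJ)/def2-SVP, in electronic energy, and the barrier, counted from the separated molecules, rises by 2.8 kcal/mol on the way from the gas phase into the SMD (solvation model based on density) continuum model of toluene, at B3LYP-D3(BJ)/def2-SVP, in electronic energy.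

Where does the step lead us? The two sides show a reaction energy of -24.8 kcal/mol in electronic energy between the separate, relaxed molecules of the two sides at ωB97M-V/def2-TZVP//B3LYP-D3(BJ)/def2-SVP in the gas phase. The blind forecast of -27.0 kcal/mol for the reaction energy in electronic energy between the separate, relaxed molecules of the two sides at ωB97M-V/def2-TZVP//B3LYP-D3(BJ)/def2-SVP in the gas phase came out 2.2 kcal/mol too low. The path itself has a reaction energy of -16.8 kcal/mol in electronic energy between the minima at the two ends of the path at ωB97M-V/def2-TZVP//B3LYP-D3(BJ)/def2-SVP in the gas phase. The same path also shows a reaction energy of -9.3 kcal/mol in electronic energy between the minima at the two ends of the path at B3LYP-D3(BJ)/def2-SVP in the gas phase.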